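The two molecules as drawn are a chloroketene and cyclobutene, a four-membered ring with one double bond: `O=[C:1]=[CH:3]Cl.C1C[CH:6]=[CH:5]1>>O=[C:1]1[C@@H:3](Cl)[C@@H:6]2CC[C@H:5]12`. The product is a cyclobutanone fused to the old ring, with the chlorine next to the carbonyl group. Two bonds form, C3-C6 and C1-C5. Where the path begins, the two partners lie side by side in one complex.

Atom by atom, the IAO charge, at B3LYP-D3(BJ)/def2-SVP, in e at the reactant end of the path, then at the transition state, then at the product end: C3 -0.36, -0.28, -0.15; C1 0.42, 0.32, 0.38; C5 -0.14, -0.14, -0.17; C6 -0.14, -0.04, -0.11.

C1 is the central carbon of the ketene, held between the oxygen and the chlorine-bearing carbon, and among the labelled atoms C1 has become more negative by 0.10 e on the way to the transition state, more than any other. C6 is one of the two alkene carbons of cyclobutene, the one that ends up bonded to the chlorine-bearing carbon in the product, and on the way to the transition state C6 has become more positive by 0.10 e: the largest such shift among the labelled atoms. Of the whole shift in charge on the labelled atoms about half lies before the transition state.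

Bond by bond, the Wiberg order (IAO basis, at B3LYP-D3(BJ)/def2-SVP) at the reactant end of the path, the transition state, the product end: C3-C6 0.00, 0.23, 0.98; C1-C5 0.01, 0.57, 0.95; C3-C1 1.68, 1.40, 0.92; C5-C6 1.88, 1.30, 0.97.

C1-C5 joins the carbonyl carbon to one alkene carbon of the ring, while C3-C6 joins the carbon carrying chlorine to the other alkene carbon. In the calculation, among the bonds that form or break the one furthest along at the transition state is C1-C5, which forms, at 59% of its change in bond order; the one least far along is C3-C6, which forms, at 23%.

Reactant end of the path, transition state, product end: in that order, the sum of the Wiberg orders of the changing bonds that end at one atom: C1 (C1-C5 and C3-C1): 1.69, 1.97, 1.87, the transition state's the highest of the three; C6 (C3-C6 and C5-C6): 1.88, 1.53, 1.95, the transition state's the lowest of the three.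

For the ketene and cyclobutene to reach the saddle point of this ring closure, the calculation gives an 18.2 kcal/mol barrier in electronic energy above the separated molecules at ωB97M-V/def2-TZVP//B3LYP-D3(BJ)/def2-SVP in the gas phase.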